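`C1CCC(/[CH:2]=[CH:1]\[CH2:3][O:9][C:4]#[N:6])C1>>C1CCC([C@@H:2]([N:6]=[C:4]=[O:9])[CH:1]=[CH2:3])C1`

`CC(C)(C)O/[CH:2]=[CH:1]\[CH2:3][O:9][C:4]#[N:6]>>CC(C)(C)O[C@H:2]([CH:1]=[CH2:3])[N:6]=[C:4]=[O:9]`

As drawn, from left to right, either reaction is a [3,3]-sigmatropic rearrangement of an allylic cyanate or thiocyanate to an isocyanate or isothiocyanate.

The two structures differ in a single group, the one on C2, an atom that gains a bond in the rearrangement: the cyclopentyl member carries there a saturated ring of five carbons, joined through one ring carbon, and the tert-butoxy member carries a tert-butoxy group, joined through its oxygen. Everything else is drawn alike. In each reactant C2 is double-bonded to C1, C1 is bonded to the methylene carbon C3, and C3 bears the cyanate group through O9, with O9 bonded to C4 and C4 triply bonded to N6. In both members N6-C2 forms and O9-C3 breaks. Across the same atoms, C3-C1 rises to a double bond, C1-C2 drops to a single bond, C4-O9 rises to a double bond, and the triple bond N6-C4 becomes a double bond. C2, C1, C3, O9, C4 and N6 form a ring of six atoms at the transition state, and the changed group lies outside that ring. Each product is an isocyanate with a terminal vinyl group made up of C1 and C3. In the cyclopentyl member's product, C2 is bonded to one heteroatom, N6; in the tert-butoxy member's product, it is bonded to two, N6 and the tert-butoxy oxygen.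

All barriers here are electronic energies in the gas phase; no lower barrier is named where the two lie within 1.0 kcal/mol; the two barriers have one kind of zero: the reactant at its lowest located minimum; each structure is the one optimised at B3LYP-D3(BJ)/def2-SVP, whatever the level of its energy.

At B3LYP/def2-SVP one finds a barrier of 17.1 kcal/mol for the cyclopentyl member and of 11.1 kcal/mol for the tert-butoxy member; the tert-butoxy member's is the lower by 6.0 kcal/mol.

At B3LYP-D3(BJ)/def2-SVP, the cyclopentyl member has a barrier of 15.0 kcal/mol and the tert-butoxy member one of 9.4 kcal/mol; the gap is 5.6 kcal/mol, and the lower barrier is the tert-butoxy member's.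

Set against B3LYP/def2-SVP, B3LYP-D3(BJ)/def2-SVP moves the cyclopentyl member's barrier by -2.1 kcal/mol and the tert-butoxy member's by -1.7 kcal/mol; with its sign, as the tert-butoxy member's barrier less the cyclopentyl member's, the gap reads -6.0 kcal/mol and then -5.6 kcal/mol: a move of 0.4 kcal/mol.

For the 206 pairs counted in this class, which 148 reactions make up, by size, the median move is 1.5 kcal/mol for a barrier and 0.5 kcal/mol for a gap, and eight gaps of ten move by 1.2 kcal/mol or less; among the 144 pairs with a called gap at B3LYP/def2-SVP the order is the same at B3LYP-D3(BJ)/def2-SVP for 132, the other way round for none and too close to call for 12; this pair is among those counted.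

If a further pair of this class is in question, the gap at B3LYP-D3(BJ)/def2-SVP is estimated as the gap at B3LYP/def2-SVP, plus or minus 1.2 kcal/mol in eight cases of ten; a single barrier is another matter: its median move, 1.5 kcal/mol, is at least twice the gap's, 0.5 kcal/mol; the 1.2 kcal/mol comes from the spread of the gaps' moves and holds nothing of the error of either level.

Here the gap moves by 0.4 kcal/mol and so lies within the 1.2 kcal/mol that eight of ten keep; the tert-butoxy member has the lower barrier at B3LYP/def2-SVP and at B3LYP-D3(BJ)/def2-SVP alike: the order holds.

How often such an estimate holds was counted on some computed cases of the class; for further cases it may hold less often.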